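A: The forecaster thought of furan as the diene and the alkene of the ketone as its partner on seeing this: `[CH:1](=[CH:2]\C(=O)c1ccncc1)/c1cn(S(=O)(c2ccc(Cl)cc2)=O)c2ccccc21.[cH:5]1[cH:4][cH:6][cH:7]o1>>c1cccc2c([C@@H:1]3[C@@H:2](C(c4ccncc4)=O)[C@@H:7]4O[C@H:5]3[CH:4]=[CH:6]4)cn(S(=O)(=O)c3ccc(Cl)cc3)c12`. It expected both new bonds to form in one step, but unevenly.

B: Which atoms are we talking about?

A: The reaction is a Diels-Alder reaction. C1 and C2 are the alkene carbons of the substrate. C2 bears the ketone, whose other side is a pyridine ring, and C1 bears the indole ring, which has a sulfonyl group on its nitrogen. C5 and C7 are the two furan carbons bonded to oxygen. In the product C1-C5 and C2-C7 are new bonds, and the oxygen bridges C5 and C7. C2-C1 drops to a single bond and C4-C6 becomes a double bond. The forecaster saw the structures, the changing bonds, the method and the questions, but no number.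

B: What did it make of the two new bonds?

A: The forecaster reasoned that the ketone and its pyridine ring would polarize the alkene and make C1 the electrophilic end. It expected bonding at C1 to push charge into the ketone. It reasoned that C5 would donate well with help from the ring oxygen. The forecaster concluded that C1-C5 should be clearly shorter than C2-C7 in the transition state.

B: And the indole at C1?

A: The forecaster thought the indole would moderate this. It reasoned that the ring should donate into the enone despite the sulfonyl group. It expected that donation to make C1 less electrophilic and to keep the gap between the two lengths from becoming extreme.

B: What did it weigh for the barrier?

A: The forecaster argued that the barrier would have to pay for disturbing the furan ring. It expected a further cost from the conjugation linking indole, alkene and ketone. It judged furan a poor diene and this substituted ketone a weak dienophile. It also reasoned that contact between furan and the large substrate should help the electronic energy.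

B: So what comes out of the calculation?

A: Geometries and energies were obtained with a neural network potential, OrbMol v2. The potential aims to copy ωB97M-V/def2-TZVPD. A small network trained on related steps at the potential's target DFT level corrected geometries and energies alike. Gas-phase electronic energy is meant, measured from the separated molecules. The overall step comes with a reaction energy of -11.5 kcal/mol between the separate, relaxed molecules of the two sides.

B: And how large is the barrier?

A: The calculation finds an activation barrier of 16.3 kcal/mol. The blind forecast of 20.0 kcal/mol for the barrier was 3.7 kcal/mol too high. A single initial conformer lies behind the barrier.

B: What do the bonds look like at the transition state?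

A: Bond orders (Wiberg) and charges are those of GFN2-xTB. The two new bonds appear as C1-C5 with a bond order of 0.46 in the transition state and C2-C7 with a bond order of 0.29. The former alkene bond stands as C2-C1 with a bond order of 1.34. The furan carbons show C5-C4 with a bond order of 1.27, C4-C6 with a bond order of 1.56 and C6-C7 with a bond order of 1.33.

B: Where do the new bonds finish in the product?

A: The product has C1-C5 measuring 1.57 Å at the path's product end and a C2-C7 distance of 1.57 Å at the end of the path.

B: Now the lengths at the transition state.

A: The computed structure shows C1-C5 at 1.96 Å in the transition state. The guess of 2.08 Å for C1-C5 came out 0.12 Å too long. The other new bond shows C2-C7 measuring 2.26 Å in the transition structure. The guess of 2.50 Å for C2-C7 turned out 0.24 Å too long. The carbonyl group on the alkene lies under the diene (endo), and the other approach is not told here.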